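The bonds to be made and changed can be read straight from the drawing, where each reacting atom carries its label: `CO[c:9]1[cH:3][cH:6][cH:8]c(=O)[o:2]1.CO[C:5]#[C:10]C>>CO[C@@:9]12[CH:3]=[CH:6][C@@H:8](C(=O)[O:2]1)[C:5](OC)=[C:10]2C`.

The step drawn here, read from left to right, is a Diels-Alder reaction of a 2-pyrone with an alkyne.

The pyrone `CO[c:9]1[cH:3][cH:6][cH:8]c(=O)[o:2]1` is a six-membered ring of five carbons and the ring oxygen O2. Four of those carbons run in an unbroken line, C9, C3, C6 and C8, and the fifth is an unlabelled carbonyl carbon that links C8 to O2. The alkyne `C[C:10]#[C:5]OC` has its triple bond between C5 and C10, with a methoxy group on C5 and a methyl group on C10.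

Two new carbon-carbon bonds are needed. C8-C5 forms, and C9-C10 forms, and these two tie the ends of the four-carbon line to the two alkyne carbons. Inside the ring, C6-C3 rises to a double bond, C8-C6 drops to a single bond, and C3-C9 drops to a single bond. C5-C10 is a triple bond on the left and a double bond on the right. Every pair of atoms bonded on the left stays bonded on the right, and nothing is lost from either molecule.

Now the groups at the reacting atoms. C9 carries a methoxy group and is bonded to the ring oxygen O2. C8 carries a hydrogen and is bonded to the carbonyl carbon. C3 and C6 carry one hydrogen each. The new bond C9-C10 therefore joins the methoxy-bearing ring carbon to the methyl-bearing alkyne carbon, and the new bond C8-C5 joins the ring carbon next to the carbonyl to the methoxy-bearing alkyne carbon.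

The product `CO[C:5]1=[C:10](C)[C@:9]2(OC)[CH:3]=[CH:6][C@H:8]1C(=O)[O:2]2` is a bicycle with C9 and C8 as its bridgeheads. Three bridges of two atoms each run between them: C3 and C6 with their double bond, C10 and C5 with their double bond and their methyl and methoxy groups, and O2 with the carbonyl carbon. C9 now has four neighbours, none of them hydrogen: the methoxy oxygen, O2, C3 and C10.

How far have C8-C5 and C9-C10 come at the saddle point of the path between these two ends?

At B3LYP-D3(BJ)/def2-SVP in the gas phase: electronic energies, counted from the complex of the two partners; a bond's progress is the share made of its change in Wiberg bond order between the path's two ends.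

29.8 kcal/mol up to the saddle point, -25.9 kcal/mol from end to end of the path.

The saddle point in numbers: C8-C5 2.15 Å (bond order 0.34) and C9-C10 2.31 Å (bond order 0.27).

On the mean the two forming bonds have come 32% of their way at the saddle point; the 157 steps of its class computed alike show a median of 33%, eight of ten between 31% and 35%: this step lies at the lower edge of that span, within a point of its end.

Cut in two at their median reaction energy, -31.9 kcal/mol, these steps part so: the more downhill half has its saddle points at a median of 32%, the other half at 34%: in this class the bonds have come less far at the saddle points of the more downhill steps; this step is of the less downhill half.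

Beside two other classes computed alike, from the most downhill on, each with its median reaction energy and the median of how far the bonds have come at its saddle points: 104 steps of the kind a 1,5-electrocyclisation of an N-vinyl nitrile imine: -39.9 kcal/mol, 26%; this step's own class, 157 steps: -31.9 kcal/mol, 33%; 51 steps of the kind a ring opening of an aziridine to an azomethine ylide: -1.2 kcal/mol, 58%.

In this step's class the bonds have come within 2 points of the class's median in eight of ten or more of the steps: so much to allow for on a next step of the class; less far the more downhill that next step is. B3LYP-D3(BJ)/def2-SVP puts this step's reaction energy too high: on the same geometries ωB97M-V/def2-TZVP gives -33.1 kcal/mol. At ωB97M-V/def2-TZVP the median reaction energy for this step's class would be about -36 kcal/mol in place of -31.9 kcal/mol. At ωB97M-V/def2-TZVP the median reaction energy for the 1,5-electrocyclisation of an N-vinyl nitrile imine would be about -51 kcal/mol in place of -39.9 kcal/mol. At ωB97M-V/def2-TZVP the median reaction energy for the ring opening of an aziridine to an azomethine ylide would be about +7 kcal/mol in place of -1.2 kcal/mol, so over half of the steps counted for it are uphill, not downhill.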